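The groups around the reacting atoms can be read straight off the drawing: `c1c(ccc(-c2nnn(n2)C[C@@H]([CH2:4])N)c1)Oc1ccc(-c2occn2)cc1.O=C(OC)[CH:3]=[CH2:9]>>O(C([CH:3][CH2:9][CH2:4][C@H](Cn1nnc(-c2ccc(cc2)Oc2ccc(-c3occn3)cc2)n1)N)=O)C`. C4 is a methylene end with an unpaired electron, and it is bonded to a ring-free carbon that carries an amino group and a second methylene. That second methylene is bonded to a nitrogen of the tetrazole ring. In the methyl acrylate, C3 carries the ester group and C9 is the bare methylene end of the alkene.

As drawn, the step is an addition of a carbon radical to an alkene that carries an acceptor group.

One new bond forms, C4-C9, and C9-C3 turns into a single bond. In the product, C3 bears the unpaired electron beside the ester group.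

The forecaster judged C4 to be an ordinary primary radical centre, reactive and fairly nucleophilic. The forecaster reasoned that neither the amino group nor the tetrazole ring would act directly on C4. Attack at C9 should meet little resistance. The forecaster expected a strongly exothermic step and thought the transition state would be early. It pictured the forming bond as long at that point. The forecaster argued that the large substrate would hold the methyl acrylate through weak contacts, and that part of this hold would be lost in the geometry needed for attack. That loss should add a small amount to the barrier.

Now the two bonds. The alkene of the reactant shows a C9-C3 distance of 1.32 Å at the start of the path. The transition state has C4-C9 of length 2.32 Å at the saddle and C9-C3 measuring 1.35 Å at the transition state. The guess of 2.32 Å for C4-C9 came out right to the printed digit. The product shows C4-C9 at 1.54 Å at the path's product end and C9-C3 measuring 1.49 Å at the path's product end.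

How high is the step? The scale is gas-phase electronic energy, from the partners' complex. The neural network potential OrbMol v2 produced energies and geometries. The calculation arrives at a barrier that comes to 4.7 kcal/mol. The blind guess of 6.5 kcal/mol for the barrier lay 1.8 kcal/mol too high. For the step as a whole, the computation returns a reaction energy that comes to -29.4 kcal/mol from one end of the path to the other. The barrier counts from one conformer and arrangement of the partners, and a lower one may exist. The potential imitates ωB97M-V with def2-TZVPD.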